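What can be read off the drawing before any number is asked for? The reactant `C=N[c:3]1o[n:1][cH:2][cH:9]1` is a five-membered ring of three carbons, one oxygen and one nitrogen. C3 sits between the ring oxygen and C9, and it carries the exocyclic imine nitrogen with its methylene end. N1 is bonded to the ring oxygen and to C2, and C2 and C9 each bear a hydrogen. The product `C=N[C:3]12O[N:1]1[CH:2]=[CH:9]2` keeps every atom and every bond of the ring and adds one bond across it: C3-N1 forms. That closes a three-membered ring of carbon, nitrogen and oxygen, fused to a four-membered ring. In the drawing, C3-C9 drops to a single bond, C2-C9 rises to a double bond and C2-N1 drops to a single bond.

What would one say from the structures alone? The forecaster reasoned that the product, with its two small rings and its weak nitrogen-oxygen bond, should lie high above the reactant. It thought that the imine group could take up electron density as C3 becomes tetrahedral, and that this should ease the climb somewhat. The forecaster judged that the main costs would remain, so that the barrier should still be among the costly ones for a unimolecular rearrangement. The forecaster inferred that a transition state on the way to such a product should look like that product, so it guessed a late one. The motion was expected to be one continuous closing of the new bond with no resting place, so a path in one stage was guessed.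

Now to the calculation, and a sceptic wants the conventions settled at the outset. For the energies, unless something else is named, an energy here is an electronic energy at B3LYP-D3(BJ)/def2-SVP in the gas phase, and a barrier is counted from the minimum at the reactant end of the path. For everything said about the bonds, the bond orders are of Wiberg's kind, in the IAO basis and the charges are IAO charges.

Where do C3 and N1 stand near the start of the stretch, and what has been paid there? In the computed path, 9% into the stretch of the path in which the bonds change, the electronic energy at B3LYP-D3(BJ)/def2-SVP in the gas phase stands at 91.5 kcal/mol above the minimum at the reactant end of the path; C3-N1 is 1.95 Å long (bond order 0.23).

The next thing to look at is the same pair of atoms at the top of the profile. There, 28% into that stretch the energy stands at 93.1 kcal/mol; C3-N1 is 1.87 Å long (bond order 0.39).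

How high is that top? The optimised saddle point corresponds to a barrier of 93.1 kcal/mol in electronic energy above the minimum at the reactant end of the path at B3LYP-D3(BJ)/def2-SVP in the gas phase. Does a second functional on the same geometry tell another tale? It yields a barrier of 88.6 kcal/mol in electronic energy above the minimum at the reactant end of the path at ωB97M-V/def2-TZVP//B3LYP-D3(BJ)/def2-SVP in the gas phase.

On the height, the blind forecast of 55.0 kcal/mol for the barrier in electronic energy above the minimum at the reactant end of the path at B3LYP-D3(BJ)/def2-SVP in the gas phase was 38.1 kcal/mol too low.

What of the place of the saddle point on the path? The blind forecast that the transition state would be late does not hold: judged by how far the bond changes have come, the transition state is early.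

One question is left, the manner in which the bonds change. The forecast that the path would run in one stage holds: along the path the bonds change in one stage.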